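For the addition of `F/[CH:3]=[CH:5]/[CH:9]=[CH2:4]` to `O=C1N(C2CC2)C(=O)[CH:2]=[CH:1]1`, which path, exo or endo, has the lower barrier, by how much, and what sets the two transition states apart?

The diene carries a fluorine on C3, one of its two ends. The other end, C4, is a methylene carbon with two hydrogens and no further group. Between them stand C5 and C9, each with one hydrogen. In the second molecule the double bond joins C1 and C2, and each of these carbons carries one hydrogen and is bonded to a carbonyl carbon of a five-membered imide ring. The ring nitrogen bears a cyclopropyl group.

The reaction as drawn is `F/[CH:3]=[CH:5]/[CH:9]=[CH2:4].O=C1N(C2CC2)C(=O)[CH:2]=[CH:1]1>>O=C1N(C2CC2)C(=O)[C@@H:2]2[C@@H:3](F)[CH:5]=[CH:9][CH2:4][C@H:1]12`. Two bonds form, C4-C1 and C3-C2. C9-C5 rises to a double bond. C4-C9 drops to a single bond, C5-C3 drops to a single bond and C1-C2 drops to a single bond. In both paths the reacting atoms form a ring of six atoms at the transition state. The list of changing bonds is common to the two paths, and they go by the names exo and endo. The exo path ends in `O=C1N(C2CC2)C(=O)[C@@H:2]2[C@@H:3](F)[CH:5]=[CH:9][CH2:4][C@H:1]12` and the endo path ends in `O=C1N(C2CC2)C(=O)[C@@H:2]2[C@H:3](F)[CH:5]=[CH:9][CH2:4][C@H:1]12`. As drawn, these two products differ in the configuration at C3, the carbon that bears the fluorine.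

The forecaster reasoned that in the endo approach the carbonyl carbons would lie over C5 and C9. It reasoned that this would give favourable orbital overlap and a compact contact region. The forecaster thought that the small fluorine would add little penalty in either orientation. It thought that the cyclopropyl group would be too remote from the forming bonds to discriminate between the paths. The forecaster argued that the dipole of the carbon-fluorine bond on C3 would repel a nearby carbonyl oxygen in the endo geometry. That repulsion should erode some of the endo advantage. The forecaster expected that the endo transition state would remain lower by a smaller margin than for an unsubstituted diene.

Unless something else is named, an energy here is an electronic energy at ωB97M-V/def2-TZVP on geometries from B3LYP-D3(BJ)/def2-SVP in the gas phase, and a barrier is counted from the separated molecules. On the order of the two barriers, the blind forecast that the endo path would have the lower barrier holds: the barrier in electronic energy above the separated molecules at ωB97M-V/def2-TZVP//B3LYP-D3(BJ)/def2-SVP in the gas phase on the exo path, 15.6 kcal/mol, is higher than that on the endo path, 12.5 kcal/mol. The blind forecast of 1.5 kcal/mol for the gap by which the endo path would lie below the other, both barriers taken in electronic energy above the separated molecules at ωB97M-V/def2-TZVP//B3LYP-D3(BJ)/def2-SVP in the gas phase, came out 1.6 kcal/mol too small, which counts as a hit.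

Between the two paths, the endo path is favoured over the exo path, of the paths computed. In the calculation, the barrier in electronic energy above the separated molecules at ωB97M-V/def2-TZVP//B3LYP-D3(BJ)/def2-SVP in the gas phase of the exo path lies 3.1 kcal/mol above that of the endo path.

How do the two transition states compare in structure? Charges are IAO charges and bond orders are Wiberg bond orders in the IAO basis, at B3LYP-D3(BJ)/def2-SVP. Along the reaction coordinate, the transition state is early in both paths. For the saddle points themselves, the two paths are about the same in the mean share of their change in bond order that the two forming bonds have made, the charge on C4, the charge on C3, the charge on C1, the charge on C2 and the synchronicity, all at the transition state.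

What of the overall energy change from the separate molecules to the two products? Here the reaction energy in electronic energy between the separate, relaxed molecules of the two sides at ωB97M-V/def2-TZVP//B3LYP-D3(BJ)/def2-SVP in the gas phase on the endo path, -49.3 kcal/mol, and that on the exo path, -49.4 kcal/mol, are about the same.

How do the barriers stand at the level of the geometries? There the barrier in electronic energy above the separated molecules at B3LYP-D3(BJ)/def2-SVP in the gas phase on the exo path, 8.7 kcal/mol, is higher than that on the endo path, 5.6 kcal/mol.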